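Draw out the two partners and start with what hangs on their ends. In `c1ccc([C:9]#[N+:3][S-:7])cc1` a phenyl group sits on C9, C9 is tied to N3, and S7 stands at the other end of the chain. N3 is drawn with a plus charge and S7 with a minus charge. In `CS[C:1]#[CH:2]` a methylthio group sits on C1, and C2 carries a hydrogen. Each partner has two different ends, so there are two ways of joining them, and both give a ring of five atoms.

The substituted carbon at carbon path is drawn as `c1ccc([C:9]#[N+:3][S-:7])cc1.CS[C:1]#[CH:2]>>CS[c:1]1[c:9](-c2ccccc2)[n:3][s:7][cH:2]1`. Here C9-C1 and S7-C2 form, and the product is `CSc1csnc1-c1ccccc1`. In that ring the carbon with the methylthio group stands right next to the carbon with the phenyl group, and the carbon with the hydrogen is bonded to sulfur.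

The substituted carbon at sulfur path is drawn as `c1ccc([C:9]#[N+:3][S-:7])cc1.CS[C:1]#[CH:2]>>CS[c:1]1[s:7][n:3][c:9](-c2ccccc2)[cH:2]1`. Here C9-C2 and S7-C1 form, and the product is `CSc1cc(-c2ccccc2)ns1`. Now the methylthio group sits on a carbon bonded to the ring sulfur, and the carbon with the hydrogen stands between that carbon and the one with the phenyl group.

Both drawings make one new carbon-carbon bond and one new sulfur-carbon bond, and neither loses a bond outright. C1-C2 and C9-N3 are drawn as triple bonds in the starting molecules, and each ends up as a bond of the ring. The two paths differ only in which alkyne carbon goes to which end of the chain.

The forecaster reasoned that the methylthio group would push electron density into the triple bond through its lone pairs. It reasoned that this would make C2 the nucleophilic end of the alkyne. The forecaster thought that C9 would be the electrophilic end of its molecule. Pairing C2 with C9 should give the better overlap and leave C1 to bond to S7. The forecaster argued that the methylthio and phenyl groups would get in each other's way on a path joining C1 to C9. A methylthio group next to the small sulfur should have room. The forecaster expected that the substituted carbon at sulfur path would have the lower barrier.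

Energies are given in electronic energy at ωB97M-V/def2-TZVP//B3LYP-D3(BJ)/def2-SVP in the gas phase and a barrier is counted from the separated molecules, unless something else is named. Turning to the barriers, the blind forecast that the substituted carbon at sulfur path would have the lower barrier does not hold: the barrier in electronic energy above the separated molecules at ωB97M-V/def2-TZVP//B3LYP-D3(BJ)/def2-SVP in the gas phase on the substituted carbon at sulfur path, 10.0 kcal/mol, and that on the substituted carbon at carbon path, 9.4 kcal/mol, are about the same. Set against each other, the barrier in electronic energy above the separated molecules at ωB97M-V/def2-TZVP//B3LYP-D3(BJ)/def2-SVP in the gas phase of the substituted carbon at carbon path and that of the substituted carbon at sulfur path lie 0.6 kcal/mol apart, which counts as about the same. The substituted carbon at carbon path and the substituted carbon at sulfur path lie too close to name a winner.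

How far have the new bonds come at each transition state? Bond orders are Wiberg bond orders in the IAO basis, at B3LYP-D3(BJ)/def2-SVP. C9-C1 has covered 17% of the way to its product bond order at the transition state of the substituted carbon at carbon path, and S7-C2 has covered 23% of the way to its product bond order. For the other way of joining the partners, C9-C2 has covered 20% of the way to its product bond order at the transition state of the substituted carbon at sulfur path, and S7-C1 has covered 16% of the way to its product bond order. The transition state is early in both paths. Across the pair, the two paths are about the same in the mean share of their change in bond order that the two forming bonds have made and the synchronicity, all at the transition state.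

Next come the two rings at the end of each path. The reaction energy in electronic energy between the separate, relaxed molecules of the two sides at ωB97M-V/def2-TZVP//B3LYP-D3(BJ)/def2-SVP in the gas phase on the substituted carbon at carbon path, -84.7 kcal/mol, is higher than that on the substituted carbon at sulfur path, -86.5 kcal/mol. Back at the transition states, the barrier in electronic energy above the separated molecules at B3LYP-D3(BJ)/def2-SVP in the gas phase on the substituted carbon at sulfur path, 5.5 kcal/mol, and that on the substituted carbon at carbon path, 6.0 kcal/mol, are about the same.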